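Start with what sits on the reacting carbons. In methylketene, `C[CH:6]=[C:4]=O`, C6 carries a methyl group and a hydrogen and is doubly bonded to C4. C4 carries no group of its own: its other double bond goes to an unlabelled oxygen. In fluoroketene, `FC=[C:5]=[O:9]`, C5 is the middle atom of the chain, doubly bonded to O9 on one side and to an unlabelled carbon on the other. That outer carbon carries the fluorine and a hydrogen. So the methyl group stands directly on a reacting atom, C6, while the fluorine stands on the carbon next to a reacting atom, C5.

The reacting atoms of methylketene are its two carbons, C6 and C4. Those of fluoroketene are C5 and O9. Each molecule therefore brings one double bond to the reaction: a carbon-carbon one from methylketene and a carbon-oxygen one from fluoroketene. C6-C5 forms and C4-O9 forms, while C6-C4 drops to a single bond and C5-O9 drops to a single bond.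

The product, `C[C@@H:6]1[C:4](=O)[O:9]/[C:5]1=C/F`, is a ring of four atoms: three carbons and one oxygen. Going round it, C6 is joined to C4, C4 to O9, O9 to C5, and C5 back to C6. The methyl group and the hydrogen stay on C6, which is drawn with a defined configuration. C4 keeps its unlabelled oxygen as a carbonyl group outside the ring, and with O9 beside it, this makes an ester link within the ring. C5 keeps its double bond to the outer carbon, which stands outside the ring and still carries the fluorine and the hydrogen.

As drawn, this reaction is a [2+2] cycloaddition of two ketenes to a 4-alkylidene beta-lactone (the diketene type); a card of that class is counted over 47 such reactions that we have computed ourselves, each with a path that joins its two ends; all of them pair two ketenes with at most one group each, and have a halogen as their varied group. At ωB97M-V/def2-TZVP//B3LYP-D3(BJ)/def2-SVP in the gas phase, all energies are electronic; a barrier counts from the separated molecules. The card's barriers have a median of 13.7 kcal/mol; eight of ten lie between 9.3 kcal/mol and 18.6 kcal/mol. As an estimate for a member left out, the median of the others has a mean absolute error of 2.9 kcal/mol; for 40% of the members it lies within two kcal/mol. Made without this reaction, the estimate is 13.8 kcal/mol. The calculation gives a barrier of 8.9 kcal/mol. Among the card's barriers this one lies under the lower end of the span that holds eight of ten. At 4.9 kcal/mol too high, the estimate's miss is larger than the card's mean error of 2.9 kcal/mol. At the saddle point, C6-C5: between 1.64 Å and 1.92 Å in eight of ten of the card's reactions, 1.79 Å by the card's estimate, 1.68 Å in the calculation; C4-O9: between 2.35 Å and 2.60 Å in eight of ten of the card's reactions, 2.44 Å by the card's estimate, 2.50 Å in the calculation. As judged by how far its bonds have changed, the saddle point is early.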